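Two substituents frame the reacting atoms in `Fc1ccccc1[C:8]#[N+:7][S-:1].COC[C:4]#[CH:6]>>COC[c:4]1[c:8](-c2ccccc2F)[n:7][s:1][cH:6]1`. In the left-hand partner, C8 carries an ortho-fluorophenyl ring and is triply bonded to N7, which bears a formal positive charge. N7 is joined in turn to S1, which bears a formal negative charge. These three atoms make up a nitrile sulfide, a chain with carbon at one end and sulfur at the other. The second partner is a terminal alkyne: C6 carries a hydrogen, and C4 carries a methoxymethyl group, whose ether oxygen stands one carbon away from C4. Neither the fluorine nor the ether oxygen is a labelled atom, and both substituents pass unchanged from left to right. The two ends of the chain can meet the two ends of the alkyne in two ways. The product as drawn shows which way applies here: C8 is bonded to C4, and S1 is bonded to C6. C8-C4 forms and S1-C6 forms in this step. No atom leaves, and the product holds every atom of both partners. The product is an isothiazole, a five-membered ring of three carbons, one nitrogen and one sulfur. Its two substituents stand on neighbouring ring carbons, the ortho-fluorophenyl ring on C8 and the methoxymethyl group on C4, while C6 keeps its hydrogen and is bonded to S1. N7 stands between C8 and S1, and the formal charges drawn on the left are absent on the right. How high is the barrier on the way to this ring? No structure was relaxed in a solvent: each number there rests on single points at the gas-phase geometries and is set against the gas phase; energies are electronic, at B3LYP-D3(BJ)/def2-SVP, the barrier counted from the complex of the two partners; 0.5 kcal/mol or less counts as about the same. The saddle point in question is the one that joins C8 to C4 and S1 to C6. The calculation arrives at a barrier of 15.3 kcal/mol in the gas phase. With the conductor-like model, acetonitrile raises the barrier by 1.3 kcal/mol; toluene raises it by 0.6 kcal/mol. With SMD, acetonitrile raises the barrier by 1.6 kcal/mol; toluene raises it by 1.1 kcal/mol. The conductor-like model and SMD lie within 0.5 kcal/mol of each other in the barrier, for each solvent. The charges are IAO charges. The labelled atoms are C8, N7 and S1 of the chain and C4 and C6 of the alkyne; at them C8-C4 and S1-C6 form, and C8-N7 and C4-C6 go from triple bonds as drawn to ring bonds. Signs aside, the labelled atoms bear about as much charge at the transition state as at the reactant end of the path. Take 100 steps computed alike whose labelled atoms bear about as much charge, signs aside, at the transition state: acetonitrile in the conductor-like model lowers the barrier in 46 of them, leaves it about the same in 36 and raises it in 18; this step is among the 18 with the higher barrier; in SMD acetonitrile raises this step's barrier.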